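The groups at the reacting atoms can be read off the reaction as drawn: `C=[CH:4]C.[H]/N=[C:6](/C)[N:3](C)C>>C[NH:3]C.[H]/N=[C:6](/C)[C:4](=C)C`. What changes in this step is this: a carbon-carbon bond forms, a hydrogen-nitrogen bond forms, a carbon-hydrogen bond breaks and a carbon-nitrogen bond breaks; the class of this step holds steps that start from two molecules, taken from a public data set and computed anew, that share one pattern of such changes with it. Membership goes by the changing bonds and by which of them share an atom, not by what else the molecules bear; the largest member has 10 non-hydrogen atoms. The alkene `C=[CH:4]C` is propene. Its reacting atom C4 is the central carbon of the chain, and it bears a methyl group, a double bond to the methylene end, and the hydrogen H4. The amidine `[H]/N=[C:6](/C)[N:3](C)C` has C6 as its central carbon. C6 bears a methyl group, a double bond to an imine nitrogen that carries one hydrogen, and a single bond to N3. N3 is the nitrogen of a dimethylamino group, with two methyl groups of its own and no hydrogen. C4-H4 breaks at the alkene carbon, and N3-C6 breaks between the amidine carbon and the dimethylamino group. C6-C4 forms between the two reacting carbons, and N3-H4 forms at the dimethylamino nitrogen. At the saddle point the reacting atoms C4, H4, N3 and C6 form a ring of four atoms. The products are dimethylamine `C[NH:3]C`, where N3 now bears the former H4, and the imine `[H]/N=[C:6](/C)[C:4](=C)C`, where C6 now bears C4 and C4 bears no hydrogen. Barriers from the separated molecules, in electronic energy, in the gas phase, on geometries optimised at B3LYP-D3(BJ)/def2-SVP. This step's barrier is 80.3 kcal/mol at B3LYP/def2-SVP and 71.9 kcal/mol at B3LYP-D3(BJ)/def2-SVP: it moves by -8.4 kcal/mol. That move has a median of -6.1 kcal/mol in its class (130 steps computed alike) and runs from -7.7 kcal/mol to -4.8 kcal/mol in eight of ten: this step lies under the lower end of that span. What carries over to a next step computed alike is the barrier at B3LYP/def2-SVP plus the class's median, with an allowance of 1.6 kcal/mol, as an estimate of the barrier at B3LYP-D3(BJ)/def2-SVP: of the steps counted, eight of ten or more bear that out. With nothing added this step's barriers at B3LYP/def2-SVP and at B3LYP-D3(BJ)/def2-SVP lie 8.4 kcal/mol apart; once the median is added the distance is 2.3 kcal/mol (the sum: 74.2 kcal/mol): outside the allowance. This step is itself among the 130 steps counted.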